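Let us start with what the forecaster had on the board in front of it: the two structures, the bonds that change, the level and the medium. It saw no number of the calculation, no length, no energy, no saddle point. We stand where it stood for a while, and we write the step out: `FC(F)(F)[C:3]([O:7][C@@H:1](C1CCCC1)[CH:6]=[CH2:4])=[NH:8]>>FC(F)(F)[C:3](=[O:7])[NH:8][CH2:4]/[CH:6]=[CH:1]/C1CCCC1`.

The step drawn here, read from left to right, is a [3,3]-sigmatropic rearrangement of an allylic imidate to an amide (the Overman type).

Let us walk round the atoms as drawn. C1 carries the cyclopentyl ring and a hydrogen, and it is joined to O7 and to C6. C6 is doubly bonded to C4, a methylene end. O7 leads on to C3, which carries the trifluoromethyl group and is doubly bonded to N8, and N8 holds one hydrogen. The chain runs N8, C3, O7, C1, C6, C4. On the right of the arrow, N8-C4 forms and O7-C1 breaks. C3-O7 rises to a double bond and N8-C3 drops to a single bond, which gives the amide. C1-C6 rises to a double bond and C6-C4 drops to a single bond, which moves the alkene along the chain.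

What does somebody make of this with the structures alone? The forecaster reasoned that the step would trade a weak carbon-oxygen single bond and a carbon-nitrogen double bond for an amide carbonyl and a new carbon-nitrogen single bond. The forecaster concluded that the driving force should be strong. The forecaster argued that the trifluoromethyl group on C3 would make N8 a weaker nucleophile. The forecaster thought that the same group would stabilise the amide character as the carbonyl forms. The forecaster inferred a single figure for the free-energy barrier from that balance. The forecaster reasoned that the cyclopentyl group on C1 would weaken O7-C1 by stabilising partial positive character at C1. O7-C1 should then be stretched appreciably at the transition state, with N8-C4 expected to be still long. The forecaster guessed one distance for each of these two bonds. The forecaster concluded that the transition state should be early because of the strong driving force and the long forming bond.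

Now we turn to the calculation. As for the shape of the path, the path has a single stage. The reacting atoms form a ring of six atoms at the saddle point, and that ring is a chair. The saddle point itself carries a single imaginary frequency of 347i cm-1. Of the stretching of the two forming and breaking bonds in the imaginary mode, N8-C4 makes up 59%.

Let us look at the new bond to nitrogen. The optimised structures give an N8-C4 distance of 1.45 Å at the product end of the path and an N8-C4 distance of 2.26 Å at the transition state. The forecast of 2.20 Å for N8-C4 turned out 0.06 Å too short, which counts as a hit.

On the oxygen side, the path opens with an O7-C1 distance of 1.46 Å at the reactant end of the path and reaches an O7-C1 distance of 2.04 Å at the transition state. The forecast of 2.00 Å for O7-C1 turned out 0.04 Å too short, which counts as a hit.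

Now we ask how high the climb is and what the step yields. Unless the sentence names something else, read every energy as free energy (low modes after Grimme, 1 atm) at PBE0-D3(BJ)/def2-SVP on geometries from B3LYP-D3(BJ)/def2-SVP in the gas phase and every barrier as measured from the reactant at its lowest located minimum. The calculation gives a reaction energy of -19.3 kcal/mol in free energy (low modes after Grimme, 1 atm) between the reactant and the product, each at its lowest located minimum at PBE0-D3(BJ)/def2-SVP//B3LYP-D3(BJ)/def2-SVP in the gas phase. For the climb we write down a barrier of 32.7 kcal/mol in free energy (low modes after Grimme, 1 atm) above the reactant at its lowest located minimum at PBE0-D3(BJ)/def2-SVP//B3LYP-D3(BJ)/def2-SVP in the gas phase. The blind forecast of 28.0 kcal/mol for the barrier in free energy (low modes after Grimme, 1 atm) above the reactant at its lowest located minimum at PBE0-D3(BJ)/def2-SVP//B3LYP-D3(BJ)/def2-SVP in the gas phase turned out 4.7 kcal/mol too low.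

We leave the energies for the electrons around the ring, where bond orders are Wiberg bond orders in the IAO basis and charges are IAO charges, at B3LYP-D3(BJ)/def2-SVP. The saddle point shows an N8-C4 bond order of 0.27 at the transition state and an O7-C1 bond order of 0.32. At the imidate carbon we read a C3-O7 bond order of 1.39 and an N8-C3 bond order of 1.56. Along the three-carbon stretch we read a C1-C6 bond order of 1.37 and a C6-C4 bond order of 1.56.

For the oxygen we set O7 with a charge of -0.33 e at the reactant end of the path beside O7 with a charge of -0.46 e at the transition state. For the methylene end we set C4 with a charge of -0.27 e at the reactant end of the path beside C4 with a charge of -0.16 e at the transition state.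

How far has each bond come at the top of the climb? N8-C4 stands at 28% of its change in bond order, and O7-C1 stands at 63% of its change in bond order. At the transition state, O7-C1 is further along than N8-C4. On average the two forming and breaking bonds stand at 45% of their change in bond order at the transition state. The blind forecast that the transition state would be early does not hold: this is a central transition state.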